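Take a look at this step with me, and read it from left to right: `O=[N+]([O-])c1cccc([C:4]([CH2:1][C:2](=[O:6])[O-:8])=[O:5])c1>>[O:6]=[C:2]=[O:8].O=[N+]([O-])c1cccc([C:4](=[CH2:1])[O-:5])c1`. On seeing these structures, the forecaster thought that the neutral carbon dioxide would be the best possible leaving group. The step drawn here, read from left to right, is a loss of carbon dioxide from a beta-keto carboxylate.

What can you read off the drawing yourself? C2 carries O6 and O8 and is bonded to C1, the methylene carbon. C1 is bonded to C4, and C4 carries O5 and the ring with the nitro group. Going across the arrow, C2-C1 breaks, O8-C2 and C1-C4 rise to double bonds, and C4-O5 drops to a single bond. The negative charge, drawn on O8 on the left, stands on O5 on the right. Keep your eye on C2-C1, the one bond drawn as breaking.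

So how high should the climb be? The forecaster reasoned that the charge developing on C1 would spread into the neighbouring carbonyl. It thought that the same conjugation would stabilise both the transition state and the enolate. The forecaster argued that the nitro group would pull electron density out of the forming enolate and bring the barrier down a little.

And how long should the breaking bond be at the top? By the transition state, the forecaster pictured C2 on its way to linear and C1 on its way to planar. It reasoned that C2-C1 would have to be stretched there to allow for both changes.

Where on the path should the transition state lie, then? The forecaster reasoned that the step would release energy once the gas had gone, but that the enolate conjugation would need bond stretching to be established. It concluded that the transition state would be central.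

Now you can open the calculation. You need the ground rules for the energies: energies are given in electronic energy at ωB97M-V/def2-TZVP//B3LYP-D3(BJ)/ma-def2-SVP (with p functions on hydrogen) in a conductor-like polarizable continuum model of water and a barrier is counted from the minimum at the reactant end of the path, unless something else is named; the geometries were optimised in that medium too. For the bonds and atoms, by bond order is meant the Wiberg bond order in the IAO basis, by charge the IAO charge, at B3LYP-D3(BJ)/ma-def2-SVP (with p functions on hydrogen).

How high is the climb? The transition state stands at a barrier of 22.3 kcal/mol above the minimum at the reactant end of the path, in electronic energy at ωB97M-V/def2-TZVP//B3LYP-D3(BJ)/ma-def2-SVP (with p functions on hydrogen) in a conductor-like polarizable continuum model of water. The blind forecast of 19.0 kcal/mol for the barrier in electronic energy above the minimum at the reactant end of the path at ωB97M-V/def2-TZVP//B3LYP-D3(BJ)/ma-def2-SVP (with p functions on hydrogen) in a conductor-like polarizable continuum model of water came out 3.3 kcal/mol too low. And what separates the two ends of the path? The calculation has a reaction energy that comes to 18.2 kcal/mol between the minima at the two ends of the path, in electronic energy at ωB97M-V/def2-TZVP//B3LYP-D3(BJ)/ma-def2-SVP (with p functions on hydrogen) in a conductor-like polarizable continuum model of water. At this level and between these minima, the forecaster's guess that the step would release energy does not hold.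

Now turn to the breaking bond. The optimised structures have C2-C1 at 1.56 Å at the reactant end of the path and C2-C1 at 2.47 Å at the transition state. The forecast of 2.10 Å for C2-C1 came out 0.37 Å too short.

How far have the bonds come at that point? The saddle point carries a bond order of 0.16 for C2-C1, and C2-C1 has made 83% of its change in bond order. Around C2 you find a bond order of 1.83 for O8-C2 and a bond order of 1.84 for O6-C2. On the other side of the breaking bond you find a bond order of 1.46 for C1-C4 and a bond order of 1.41 for C4-O5.

What about the atoms at the two ends of that bond? The carbon that departs has 0.52 e on C2 at the reactant end of the path and 0.66 e on C2 at the transition state. The carbon that stays has -0.37 e on C1 at the reactant end of the path and -0.51 e on C1 at the transition state.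

And the shape of the whole path? Along the path the bonds change in one stage. The blind forecast that the transition state would be central does not hold: the transition state is late.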